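`C[C:6]#[N+:3][N-:2]/[CH:9]=[N:5]/c1ccccc1`

Reading the drawing first: a methyl group sits on C6, a phenyl group sits on N5, and C9 carries one hydrogen, in `C[C:6]#[N+:3][N-:2]/[CH:9]=[N:5]/c1ccccc1>>C[c:6]1[n:3][n:2][cH:9][n:5]1-c1ccccc1`. As drawn, from left to right, this step is a ring closure of an N-imidoyl nitrile imine to a 4H-1,2,4-triazole. The reactant is an open chain: C6 is triple-bonded to N3, N3 is bonded to N2, N2 is bonded to C9, and C9 is double-bonded to N5. N3 carries a formal positive charge and N2 a formal negative charge. C6 and N5 stand at the two ends of this chain, and the new bond is C6-N5. C9-N5 drops to a single bond and N2-C9 rises to a double bond. C6-N3 goes from triple to double in the same step. The ring in the product is five-membered. Its formal charges are gone: C6 now bears N5 beside its methyl group and N3, and N5 now bears C6, C9 and its phenyl group. Both barriers count from the reactant at its lowest located minimum, at B3LYP-D3(BJ)/def2-SVP in the gas phase, with geometries and harmonic frequencies of that level; in this class one molecule passes through the saddle point. At absolute zero the vibrations still hold energy, the zero-point energy; its change up to the saddle point corrects the electronic barrier. -0.6 kcal/mol: that is the correction of this step, whose barrier is 6.0 kcal/mol in electronic energy and 5.4 kcal/mol with zero-point energy. Four in five of 33 counted steps of the class show a correction from -0.7 kcal/mol to -0.4 kcal/mol, median -0.5 kcal/mol; this step's correction lies inside that range. An estimate for a further step of the class: its electronic barrier with 0.5 kcal/mol taken off, give or take 0.2 kcal/mol; at least four counted steps in five bear that out. What the median correction gives here, 5.5 kcal/mol, misses the computed 5.4 kcal/mol by 0.1 kcal/mol: inside the margin.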